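The groups at the reacting atoms can be read from the drawing: `COC(=O)[N-:1][N+:6](C)=[CH2:4].Cl[C:3]#[CH:5]>>COC(=O)[N:1]1[N:6](C)[CH2:4][C:3](Cl)=[CH:5]1`. As drawn, from left to right, this step is a 1,3-dipolar cycloaddition of an azomethine imine to an alkyne. The azomethine imine carries a formal negative charge on N1, and a methoxycarbonyl group is bonded to that nitrogen. Its neighbour N6 has a formal positive charge and a methyl group, and a double bond joins N6 to C4, a methylene end. The alkyne is chloroethyne: C3 bears the chlorine atom, C5 bears the hydrogen atom, and a triple bond joins these two carbons. Two bonds form: C4-C3 joins the methylene end to the chlorine-bearing carbon, and N1-C5 joins the negatively charged nitrogen to the hydrogen-bearing carbon. C4-N6 drops to a single bond, and C3-C5 goes from triple to double. The product is uncharged, and its five-membered ring contains two adjacent nitrogen atoms and three carbon atoms. In this ring the chlorine atom stands on an alkene carbon next to the methylene group C4. A barrier is counted from the separated molecules; every structure stays as optimised in the gas phase; a solvent model changes the energy alone; every barrier here is an electronic energy at B3LYP-D3(BJ)/def2-SVP. In the gas phase this step's barrier is 5.2 kcal/mol; in a conductor-like polarizable continuum model of acetonitrile it is 8.3 kcal/mol; the shift with the change of medium is +3.1 kcal/mol. Among the steps counted for the class, 187 in all, the shifts centre on a median of +3.1 kcal/mol, with eight of ten inside +1.7 kcal/mol to +5.7 kcal/mol; this step is one of the counted; it lies within that span. If a further step of this class is in question, the barrier in the conductor-like model of acetonitrile is estimated as the one in the gas phase plus 3.1 kcal/mol; the margin that goes with the estimate is 2.6 kcal/mol (so far does the span reach from its median); the margin speaks of the shift alone and leaves open whether the continuum model is right; with 2.6 kcal/mol of margin on 3.1 kcal/mol, eight cases of ten share the sign of the shift, while its size runs from +1.7 kcal/mol to +5.7 kcal/mol. Put to this step, the rule gives 5.2 kcal/mol plus 3.1 kcal/mol, or 8.3 kcal/mol: to the tenth the barrier computed in the conductor-like model of acetonitrile; without the 3.1 kcal/mol of the rule the gap is 3.1 kcal/mol.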